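Let us start with what is drawn. The first partner is `C/[CH:6]=[CH:9]\[NH2:8]`: a methyl group sits on C6, C6 is double-bonded to C9, and C9 carries the amino nitrogen N8, which holds H8. The second partner is `[H]/[N:5]=[N:1]\O`: N1 bears a hydroxyl group and is double-bonded to N5, which carries one hydrogen. The product is `[H]/[N:8]=[CH:9]/[CH:6](C)[N:1](O)[NH2:5]`. Reading one side against the other, C6-N1 forms and H8-N5 forms, while N8-H8 breaks. The bond N8-C9 rises to a double bond, C9-C6 drops to a single bond, and N1-N5 drops to a single bond. The reacting atoms C6, C9, N8, H8, N5 and N1 make a ring of six atoms at the transition state.

What would one say from the structures alone? The forecaster reasoned that N8 pushes electron density onto C6, and it thought that the hydroxyl group makes N1 the electrophilic end of the other partner. It therefore expected the carbon-nitrogen bond to develop while the hydrogen stays put, with the hydrogen shift following as a second stage of the same path. The forecaster pictured positive charge on N8 and negative charge on N5 by then, so that H8 should begin bonding to N5 while its bond to N8 is still largely intact. The transition state was expected to sit centrally on the path. The forecaster judged both partners very reactive, and it expected the barrier to lie under that of a hydrocarbon ene reaction.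

Now we walk the path. Two conventions before any number: energies are given in electronic energy at B3LYP-D3(BJ)/def2-SVP in the gas phase, unless something else is named, and a barrier is counted from the complex of the two partners, and by bond order is meant the Wiberg bond order in the IAO basis, by charge the IAO charge.

We begin with where the top of the path stands: the transition state lies at 38% of the stretch of the path in which the bonds change. The height of that top is a 32.2 kcal/mol barrier in electronic energy above the complex of the two partners at B3LYP-D3(BJ)/def2-SVP in the gas phase. On the same geometries the second method gives a 42.7 kcal/mol barrier in electronic energy above the complex of the two partners at ωB97M-V/def2-TZVP//B3LYP-D3(BJ)/def2-SVP in the gas phase. As for the height, the blind forecast of 13.0 kcal/mol for the barrier in electronic energy above the complex of the two partners at B3LYP-D3(BJ)/def2-SVP in the gas phase lies 19.2 kcal/mol under the calculated value.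

Past the top, we look at the hydrogen between its two nitrogens and at the gap between C6 and N1: 50% into the stretch of the path in which the bonds change, the electronic energy at B3LYP-D3(BJ)/def2-SVP in the gas phase stands at 31.1 kcal/mol above the complex of the two partners; H8-N5 is 1.07 Å long (bond order 0.75), C6-N1 is 2.22 Å long (0.45), N8-H8 is 1.72 Å long (0.15). On the sequence of hydrogen and carbon, along the path H8-N5 changes before C6-N1. The old bond to the hydrogen tells its part too: along the path C6-N1 lags behind N8-H8. So the forecast that the carbon-nitrogen bond would develop before the hydrogen shift does not hold. The blind forecast that the path would run in two stages does not hold: along the path the bonds change in one stage. For the two bonds to H8 themselves, the forecast that H8-N5 would change before N8-H8 along the path stays open: the calculation does not settle it. Regarding the location of the top, the forecast that the transition state would be central holds: judged by how far the bond changes have come, the transition state is central.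

What remains to watch is the closing of the carbon-nitrogen distance at the product end of the stretch: 99% into the stretch of the path in which the bonds change, the electronic energy at B3LYP-D3(BJ)/def2-SVP in the gas phase stands at 12.9 kcal/mol above the complex of the two partners; H8-N5 is 1.02 Å long (bond order 0.87), C6-N1 is 1.58 Å long (0.91), N8-H8 is 2.04 Å long (0.04).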